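Student: In `[C-:2]#[O+:8].C[C:4](=O)[N:9]=C=O>>C[C:4](=O)[C:2](=[O:8])[N:9]=C=O`, where C2-C4 and C2-N9 have to form and C4-N9 has to break, how high is the barrier?

Tutor: This step is classed by the bonds that change in it: a carbon-carbon bond forms, a carbon-nitrogen bond forms, a carbon-nitrogen bond breaks and a carbon-oxygen triple bond becomes a double bond; the other members are steps that start from two molecules, taken from a public data set and computed anew, that share this pattern. In the steps of one class the same bonds change and the same ones share an atom; the members have at most 10 non-hydrogen atoms.

Take the two molecules in turn. One is carbon monoxide: C2 and O8 are joined by a triple bond, C2 carries the formal negative charge, O8 carries the formal positive one, and C2 has no other neighbour. The other is acetyl isocyanate. Its C4 is a carbonyl carbon with three neighbours: a methyl group, a doubly bonded oxygen and N9. N9 has two neighbours, C4 and the central carbon of the isocyanate group, to which it is joined by a double bond; that carbon carries a doubly bonded oxygen of its own. C2 is the atom that takes up both new bonds, one to C4 and one to N9, C4-N9 breaks, and the triple bond C2-O8 becomes a double bond. At the saddle point C2, C4 and N9 form a three-membered ring, and O8 lies outside it. What is new in the product is a carbonyl group at C2, set between C4 and N9: C4 now bears C2 where it bore N9, N9 bears C2 where it bore C4, and the formal charges are gone.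

On geometries from B3LYP-D3(BJ)/def2-SVP throughout: electronic energies in the gas phase, with barriers from the separated molecules. 45.6 kcal/mol at B3LYP-D3(BJ)/def2-SVP, 51.1 kcal/mol at ωB97M-V/def2-TZVP: this step's barrier moves by +5.5 kcal/mol between the two. The 68 steps of its class computed alike show +8.7 kcal/mol in the median for that change, eight of ten between +6.4 kcal/mol and +11.5 kcal/mol: this step lies under the lower end of that span. What carries over to a next step computed alike is the barrier at B3LYP-D3(BJ)/def2-SVP plus the class's median, with an allowance of 2.8 kcal/mol, as an estimate of the barrier at ωB97M-V/def2-TZVP: eight of ten or more of the counted steps lay inside. Taken as it is, this step's barrier at B3LYP-D3(BJ)/def2-SVP misses the one at ωB97M-V/def2-TZVP by 5.5 kcal/mol; adding the median gives 54.3 kcal/mol and leaves 3.2 kcal/mol: outside the allowance. This step belongs to the 68 steps counted.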